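Whoever forecasts this step from the drawing alone has the structures, the list of bonds that change, the level of theory and the medium, and has no number of the calculation at hand. The step is `CN(C)C(=O)[C:8]1=[CH:2][CH2:4][S:6](=O)(=O)[CH2:3]1>>CN(C)C(=O)[C:8]([CH:2]=[CH2:4])=[CH2:3].O=[S:6]=O`. The reactant is a five-membered ring built from C8, C2, C4, S6 and C3. S6 carries two oxygen atoms and is flanked by the methylene carbons C4 and C3. The ring double bond joins C8 and C2, and the dimethylamide group stands on C8. In the products, sulfur dioxide has left and an open-chain diene remains. C4-S6 and C3-S6 break, C4-C2 rises to a double bond, C8-C3 rises to a double bond, and C2-C8 drops to a single bond. The dimethylamide group stays on C8, and C3 and C4 become the two methylene ends of the diene.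

The forecaster reasoned that the ring would lose sulfur dioxide in one concerted event. The dimethylamide group was thought to matter in two ways. It should extend the conjugation of the product diene. It was also thought, mistakenly, to delocalize the partial radical or anionic character expected on C3 as C3-S6 loosens; the group stands on C8, the middle carbon of the developing allyl unit, where it cannot do so. The forecaster concluded that the bond next to the substituted C8 should stretch somewhat further, so that C3-S6 would be the longer of the two at the transition state. Both carbon-sulfur bonds were expected to be stretched there, with the diene only partly formed. The forecaster reasoned that the amide group would trim the barrier of the unsubstituted ring through conjugative stabilization of the developing diene. It thought the transition state would lie centrally between reactant and product.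

The energies are the natural place to begin. The level is ωB97M-V/def2-TZVP//B3LYP-D3(BJ)/def2-SVP in the gas phase and the energies are given in electronic energy, unless something else is named; a barrier is counted from the reactant at its lowest located minimum. For the balance of the step, the calculation arrives at a reaction energy in electronic energy between the separate, relaxed molecules of the two sides at ωB97M-V/def2-TZVP//B3LYP-D3(BJ)/def2-SVP in the gas phase that comes to 18.0 kcal/mol. The climb out of the ring is a 33.7 kcal/mol barrier in electronic energy above the reactant at its lowest located minimum at ωB97M-V/def2-TZVP//B3LYP-D3(BJ)/def2-SVP in the gas phase. The blind forecast of 31.0 kcal/mol for the barrier in electronic energy above the reactant at its lowest located minimum at ωB97M-V/def2-TZVP//B3LYP-D3(BJ)/def2-SVP in the gas phase lies 2.7 kcal/mol under the calculated value.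

The two carbon-sulfur bonds are the next question. For the bond to C4, the optimised structures give C4-S6 measuring 1.85 Å at the reactant end of the path and then C4-S6 measuring 2.41 Å at the transition state. The forecast of 2.35 Å for C4-S6 is 0.06 Å shorter than the calculated value and counts as a hit. For the bond to C3, the corresponding figures are C3-S6 measuring 1.84 Å at the reactant end of the path and then C3-S6 measuring 2.23 Å at the transition state. The forecast of 2.45 Å for C3-S6 is 0.22 Å longer than the calculated value. Side by side, C4-S6 at the transition state, 2.41 Å, is longer than C3-S6, 2.23 Å. The forecast that C3-S6 would be the longer of the two does not hold.

Lengths are one view of the transition state, and the distribution of electrons offers another. The bond orders are of Wiberg's kind, in the IAO basis and the charges are IAO charges, at B3LYP-D3(BJ)/def2-SVP. Across the two bonds to sulfur, the bond order of C4-S6 at the transition state, 0.30, is smaller than that of C3-S6, 0.40. The carbon chain of the emerging diene has a C4-C2 bond order of 1.43 at the transition state, a C8-C3 bond order of 1.32 and a C2-C8 bond order of 1.44. The departing sulfur atom appears as S6 with a charge of 1.91 e at the reactant end of the path and then as S6 with a charge of 1.51 e at the transition state. At one methylene carbon the calculation has C4 with a charge of -0.44 e at the reactant end of the path and then C4 with a charge of -0.30 e at the transition state. The other methylene carbon appears as C3 with a charge of -0.44 e at the reactant end of the path and then as C3 with a charge of -0.34 e at the transition state.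

What remains is the course of the path and the place of the transition state on it. Along the path the bonds change in one stage. C4-S6 has covered 60% of the way to its product bond order at the transition state, and C3-S6 has covered 49% of the way to its product bond order. Averaged over the pair, the two breaking bonds have made 55% of their change in bond order on average. The step reaches a synchronicity of 0.90 at the transition state. As to where the transition state sits on the path, the blind forecast that the transition state would be central holds: the transition state is central.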